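`COC[C@@H:2]1[CH:3]=[CH:7][CH2:4][O:9][S@:1]1=O>>COC/[CH:2]=[CH:3]/[CH:7]=[CH2:4].O=[S:1]=[O:9]`

`O=[S@:1]1[O:9][CH2:4][CH:7]=[CH:3][C@@H:2]1c1ncco1>>O=[S:1]=[O:9].c1coc(/[CH:2]=[CH:3]/[CH:7]=[CH2:4])n1`

One class holds both reactions shown: taken from left to right as drawn, either one is a retro-hetero-Diels-Alder loss of sulfur dioxide from a sultine to a diene.

One group separates the two structures: the methoxymethyl member bears a methoxymethyl group on C2, and the oxazol-2-yl member bears an oxazol-2-yl group on that atom, joined through the ring carbon between the oxazole nitrogen and oxygen. On the left-hand side of each reaction stands one molecule, a six-membered ring of S1, C2, C3, C7, C4 and O9, with an exocyclic oxygen on S1 and a double bond between C3 and C7. On the right-hand side stand two molecules: a diene on the carbon chain C2, C3, C7, C4, and sulfur dioxide, which holds S1, O9 and the former exocyclic oxygen. In both members, C2-S1 breaks and C4-O9 breaks, so the ring is gone. C2-C3 rises to a double bond, C7-C4 rises to a double bond, and C3-C7 drops to a single bond. O9-S1 rises to a double bond. The changed group sits directly on C2, an atom whose bonds change, on both sides: on the left, C2 carries S1 and C3 as well; on the right, C2 is an end carbon of the diene.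

The four numbers rest on the structures optimised at B3LYP-D3(BJ)/def2-SVP; lower means more negative or less positive, and a lower member is named only where the two differ by more than 1.0 kcal/mol; either member's reaction energy is a difference between the separate, relaxed molecules of the two sides: right-hand side less left-hand side; what is compared throughout is the electronic reaction energy in the gas phase.

Taken at B3LYP-D3(BJ)/def2-SVP, the reaction energy is 15.2 kcal/mol in the methoxymethyl member's case and 7.8 kcal/mol in the oxazol-2-yl member's: a difference of 7.4 kcal/mol, and the oxazol-2-yl member lies lower.

The methoxymethyl member has a reaction energy of 3.9 kcal/mol at B3LYP-D3(BJ)/def2-TZVP, the oxazol-2-yl member one of -3.5 kcal/mol; the difference comes to 7.4 kcal/mol, and the lower value belongs to the oxazol-2-yl member.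

Run the oxazol-2-yl member's reaction forwards and the methoxymethyl member's backwards, on paper: the energy of that exchange is the oxazol-2-yl member's reaction energy less the methoxymethyl member's.

As the level changes, the methoxymethyl member's reaction energy shifts by -11.3 kcal/mol, the oxazol-2-yl member's by -11.3 kcal/mol: the difference stays at -7.4 kcal/mol, the same to the tenth.

Within the class (240 counted pairs from 221 reactions), the median sizes are 10.9 kcal/mol for the shift of a reaction energy and 0.2 kcal/mol for the change of a difference; in eight pairs out of ten the change stays at 0.6 kcal/mol or less; for the 132 pairs that can be ranked at B3LYP-D3(BJ)/def2-SVP, the ranking at B3LYP-D3(BJ)/def2-TZVP is the same in 117, reversed in none and too close to call in 15; this pair is part of that count.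

Given a further pair from this class, estimate the difference at B3LYP-D3(BJ)/def2-TZVP by the one at B3LYP-D3(BJ)/def2-SVP; eight times out of ten the two lie within 0.6 kcal/mol; the ranking is kept in 117 of 132 ranked pairs; single reaction energies are shifted at least twice as much, 10.9 kcal/mol against 0.2 kcal/mol in the median; agreement between the two settings is counted; the accuracy of either level is a separate matter.

The rule holds exactly here: the difference is the same to the tenth at both settings; the oxazol-2-yl member stays the lower member, at B3LYP-D3(BJ)/def2-SVP and at B3LYP-D3(BJ)/def2-TZVP.

How often such an estimate holds was counted on some computed cases of the class; for further cases it may hold less often.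

On the same geometries ωB97M-V/def2-TZVP gives reaction energies of +8.7 kcal/mol for the methoxymethyl member and +2.8 kcal/mol for the oxazol-2-yl member. Whether the step for the oxazol-2-yl member is uphill or downhill therefore depends on the level.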